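Start with what is drawn. One ring is `CC[n:2]1[n:7][c:4](-c2ccccc2F)[o:1][c:5]1=O`, and the other is `CC[n:2]1[n:7][c:4](C2CC2)[o:1][c:5]1=O`. Both are five-membered rings with an ethyl group on N2 and a carbonyl oxygen on C5. What differs? Only the group on C4: a 2-fluorophenyl group in one member, a cyclopropyl group in the other. The step, drawn for the first member, is `CC[n:2]1[n:7][c:4](-c2ccccc2F)[o:1][c:5]1=O>>CC[N-:2][N+:7]#[C:4]c1ccccc1F.O=[C:5]=[O:1]`. Two bonds break: C4-O1 and N2-C5. You see that carbon dioxide leaves with C5 and O1. The changed group therefore sits directly on a reacting atom, and it stays there, on C4 beside N7.

What would you guess from the structures alone? The forecaster reasoned that an aryl ring lying in plane should take up the charge spreading along the chain from N2 to C4. The forecaster expected the cyclopropyl group to give a weaker interaction that depends more on geometry. It reasoned that the ortho fluorine would offset a part of that aryl advantage. The forecaster concluded that the 2-fluorophenyl member would have the lower barrier, and it guessed a figure for the gap.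

Unless something else is named, an energy here is an electronic energy at ωB97M-V/def2-TZVP on geometries from B3LYP-D3(BJ)/def2-SVP in the gas phase and a barrier is counted from the minimum at the reactant end of the path. Which member comes to which barrier? The blind forecast that the 2-fluorophenyl member would have the lower barrier does not hold: the barrier in electronic energy above the minimum at the reactant end of the path at ωB97M-V/def2-TZVP//B3LYP-D3(BJ)/def2-SVP in the gas phase for the cyclopropyl member, 56.8 kcal/mol, is lower than that for the 2-fluorophenyl member, 59.4 kcal/mol. As for the size of the gap, the blind forecast of 2.0 kcal/mol for the gap by which the 2-fluorophenyl member would lie below the other, both barriers taken in electronic energy above the minimum at the reactant end of the path at ωB97M-V/def2-TZVP//B3LYP-D3(BJ)/def2-SVP in the gas phase, came out 4.6 kcal/mol too large. From one member to the other, the barrier in electronic energy above the minimum at the reactant end of the path at ωB97M-V/def2-TZVP//B3LYP-D3(BJ)/def2-SVP in the gas phase of the 2-fluorophenyl member lies 2.6 kcal/mol above that of the cyclopropyl member.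

Now look at each transition state. C4 carries the group you changed. The next bond to ask about is C4-O1. C4-O1 at the transition state of the cyclopropyl member, 2.52 Å, is longer than that bond at the transition state of the 2-fluorophenyl member, 2.48 Å. And the other breaking bond? The bond orders are of Wiberg's kind, in the IAO basis, at B3LYP-D3(BJ)/def2-SVP. The two members are about the same in the N2-C5 distance, the mean share of their change in bond order that the two breaking bonds have made and the synchronicity, all at the transition state.

How do the two bonds compare inside each member? At the transition state of the 2-fluorophenyl member, C4-O1 is further along than N2-C5. Likewise, at the transition state of the cyclopropyl member, C4-O1 is further along than N2-C5. Where on the path do these saddle points stand? The transition state is late in both members.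

And where does the step end? The reaction energy in electronic energy between the minima at the two ends of the path at ωB97M-V/def2-TZVP//B3LYP-D3(BJ)/def2-SVP in the gas phase for the 2-fluorophenyl member, 47.2 kcal/mol, is lower than that for the cyclopropyl member, 48.5 kcal/mol.

Two further barriers remain for you to read. The 2-fluorophenyl member has a 53.1 kcal/mol barrier in electronic energy above the minimum at the reactant end of the path at B3LYP-D3(BJ)/def2-SVP in the gas phase for the 2-fluorophenyl member. The cyclopropyl member comes to a 51.9 kcal/mol barrier in electronic energy above the minimum at the reactant end of the path at B3LYP-D3(BJ)/def2-SVP in the gas phase for the cyclopropyl member.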